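`[CH2:8]=[S+:3][O-:1].C[C:6]#[C:7]c1cccc(C#N)c1`

The ring of atoms in which the bonds change has five members, O1, S3, C8, C6 and C7, in the reaction `[CH2:8]=[S+:3][O-:1].C[C:6]#[C:7]c1cccc(C#N)c1>>C[C:6]1=[C:7](c2cccc(C#N)c2)[O:1][S:3][CH2:8]1`.

The step drawn here, read from left to right, is a 1,3-dipolar cycloaddition of a sulfine (a thiocarbonyl oxide) to an alkyne.

What is the first molecule on the left? It is the sulfine `[CH2:8]=[S+:3][O-:1]`, a chain of three heavy atoms. C8 is a methylene end, joined to S3 by a double bond. S3 carries a formal positive charge, and O1, the terminal atom on S3, carries a formal negative charge.

What does it meet? The second molecule is the alkyne `C[C:6]#[C:7]c1cccc(C#N)c1`, with its triple bond between C6 and C7. A methyl group sits on C6 and a phenyl ring on C7, and that ring bears a cyano group in the meta position.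

What stands on the right? One molecule stands there, `CC1=C(c2cccc(C#N)c2)OSC1`, a five-membered ring of one oxygen, one sulfur and three carbon atoms.

Which bonds are new? There are two. C8-C6 joins the methylene end of the sulfine to the alkyne carbon with the methyl group. O1-C7 joins the oxygen of the sulfine to the alkyne carbon with the aryl group.

Which bonds are gone? No drawn bond is lost entirely. C8-S3 drops to a single bond. C6-C7, a triple bond on the left, is a double bond on the right. S3 and O1 carry no formal charge in the ring.

In this class two molecules become one; a reaction energy here is the product side's energy less the reactant side's, taken between the separate, relaxed molecules of the two sides; the level is B3LYP-D3(BJ)/def2-SVP in the gas phase, for geometries and harmonic frequencies too. This step has an electronic reaction energy of -61.4 kcal/mol; with zero-point energy it stands at -56.9 kcal/mol: a correction of +4.5 kcal/mol. Zero-point energy is what vibrations hold even at absolute zero; one molecule made from two has more vibrations than the two had together. Leaving the class aside and counting all 22,029 computed steps in which two molecules become one, none larger than 28 non-hydrogen atoms, the middle one of the corrections is +4.5 kcal/mol; four in five stay between +3.4 kcal/mol and +5.6 kcal/mol; so a step of no known class is estimated by its electronic reaction energy plus 4.5 kcal/mol, with 1.1 kcal/mol as the margin. That count is mostly of cycloadditions, though, and a whole class of any kind can lie outside its margin. Counting this class alone, 679 steps give a median correction of +4.3 kcal/mol, four in five between +3.8 kcal/mol and +4.8 kcal/mol; the step told here stands inside that range. With the class known, add 4.3 kcal/mol to a further step's electronic reaction energy to get the one with zero-point energy, with a margin of 0.5 kcal/mol, that range's farthest reach from its median; such a margin covers the correction alone and says nothing of how accurate either reaction energy is. For this step the coarser estimate, -56.9 kcal/mol, meets the computed value to the tenth. The class's rule yields -61.4 kcal/mol plus 4.3 kcal/mol, that is -57.1 kcal/mol, and leaves 0.2 kcal/mol to the computed -56.9 kcal/mol: inside the class's margin of 0.5 kcal/mol; the nearer estimate is the coarser one. The def2-SVP basis is too small for the bonds of oxidised sulfur. This step's electronic reaction energy is better taken from ωB97M-V/def2-TZVP, which on the same geometries gives -49.4 kcal/mol.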